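In `Clc1cccc([C@@H:5]([CH3:3])[O:1][CH:4]=[O:2])c1>>Clc1cccc([CH:5]=[CH2:3])c1.[O:1]=[CH:4][OH:2]`, the bond to be made is H3-O2, and the bonds to be broken are H3-C3 and C5-O1.

As drawn, from left to right, this step is an ester pyrolysis (syn elimination of an acid from a carboxylic or carbonic ester).

What stands on the left? A single molecule, a formate ester. Its alkoxy oxygen O1 is bonded to the formyl carbon C4, which carries one hydrogen and the carbonyl oxygen O2. On its other side O1 is bonded to C5, a stereocentre as drawn, which also carries one hydrogen, the methyl carbon C3 and a benzene ring with a chlorine meta to C5. H3 is one of the three hydrogens of that methyl group.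

What stands on the right? Two molecules. One is a styrene with its chlorine meta to the vinyl group, and C5 and C3 are the two carbons of that vinyl group: C3-C5 rises to a double bond. The other is formic acid, with the former H3 now on O2. O1-C4 rises to a double bond and C4-O2 drops to a single bond, which makes O1 the carbonyl oxygen and O2 the hydroxyl oxygen of the acid.

What becomes of the two carbons? C3 is a methylene end with two hydrogens, and C5 is a stereocentre no longer.

Only the level of the energy changes: the geometries are those of B3LYP-D3(BJ)/def2-SVP; by reaction energy is meant the difference between the separate, relaxed molecules of the two sides; the comparison is of electronic energies in the gas phase.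

At B3LYP-D3(BJ)/def2-SVP this step's reaction energy is 19.2 kcal/mol; at B3LYP-D3(BJ)/def2-TZVP it is 14.7 kcal/mol, a shift of -4.5 kcal/mol.

Within the class, over 220 counted steps, the shift has its median at -5.3 kcal/mol; -6.3 kcal/mol to -4.7 kcal/mol holds eight of ten; among those counted, this step lies over that span.

For a further step in this class, the class's rule gives its reaction energy at B3LYP-D3(BJ)/def2-TZVP as the one at B3LYP-D3(BJ)/def2-SVP less 5.3 kcal/mol, allowing 1.0 kcal/mol, that span's farthest reach from its median; what the margin covers is the shift's spread among the counted steps, not the error of either level.

On this step: 19.2 kcal/mol less 5.3 kcal/mol gives 13.9 kcal/mol; the calculation at B3LYP-D3(BJ)/def2-TZVP has 14.7 kcal/mol, 0.8 kcal/mol away, inside the margin; a step beyond the span's end nearer the median can still lie inside the margin, which is the span's longer side.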